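`CCC[C:1](=[C:10]=[O:6])[C:8](C)=[O:7].[CH:3]#[CH:4]>>CCC[c:1]1[c:10](=[O:6])[cH:4][cH:3][o:7][c:8]1C`

`CC(C)[C:1]([C:8](C)=[O:7])=[C:10]=[O:6].[CH:3]#[CH:4]>>CC(C)[c:1]1[c:8](C)[o:7][cH:3][cH:4][c:10]1=[O:6]`

The two reactions shown share their class: either one, taken from left to right as drawn, is a [4+2] cycloaddition of an alpha-oxoketene with an alkyne to a 4H-pyran-4-one.

Both reactions share one partner, the alkyne with its two carbons C3 and C4, and one reacting frame: a ketene whose C10 carries O6 and whose C1 also bears an acetyl group, with C8 as its carbonyl carbon and O7 as its oxygen. On the left-hand side of the propyl member and of the isopropyl member alike stand two separate molecules, the alpha-oxoketene and the alkyne; on the right-hand side stands one molecule, the pyranone. Its six-membered ring runs through O7, C3, C4, C10, C1 and C8. Two bonds form, O7-C3 and C10-C4, and these are the bonds that the right-hand side has and the left-hand side has not. No link between two atoms is lost outright. C1-C10 drops to a single bond, O7-C8 drops to a single bond, C3-C4 drops to a double bond, and C8-C1 rises to a double bond. The one group that is changed is the substituent on C1: a propyl group in the propyl member, an isopropyl group in the isopropyl member. On both sides of each reaction that group stands on C1 itself, an atom whose bonds change.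

Only the kind of energy changes; level and medium stay B3LYP-D3(BJ)/def2-SVP and the gas phase; for both members the reaction energy is taken between the separate, relaxed molecules of the two sides, right-hand side less left-hand side; structures are not part of the comparison: reactants and products are those of B3LYP-D3(BJ)/def2-SVP, and so are the harmonic frequencies; reaction energies are ranked with their signs, the more negative being the lower, and not ranked at 1.0 kcal/mol or less apart; free energy is meant at 298.15 K, with each molecule as an ideal gas at 1 atm; where two molecules become one, the free motion of two is traded for vibration in one, and the entropy so lost puts the reaction energy in free energy above the electronic one.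

In electronic energy the reaction energy of the propyl member is -65.8 kcal/mol and that of the isopropyl member -64.3 kcal/mol: a difference of 1.5 kcal/mol, and the propyl member lies lower.

The propyl member's reaction energy in free energy amounts to -46.9 kcal/mol, the isopropyl member's to -45.9 kcal/mol; the two differ by 1.0 kcal/mol: too close to call.

Subtracting the propyl member's reaction energy from the isopropyl member's gives the energy of a formal exchange: the isopropyl member's reaction forwards, the propyl member's backwards.

The step from electronic energy to free energy changes the reaction energy of the propyl member by +18.9 kcal/mol and that of the isopropyl member by +18.4 kcal/mol; that takes the difference from +1.5 kcal/mol to +1.0 kcal/mol: a change of 0.5 kcal/mol.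

From 229 reactions of this class 333 pairs were formed and counted: signs aside, the median is 18.8 kcal/mol for a reaction energy's shift and 0.5 kcal/mol for a difference's change, and 1.1 kcal/mol bounds the change in eight pairs out of ten; a lower member can be named in electronic energy in 217 pairs: in free energy the same member is lower in 201, the other in none, and the call is too close in 16; this pair was itself counted.

On a further pair from this class, take the difference in free energy to be its value in electronic energy: within 1.1 kcal/mol of that value eight times out of ten; of the 217 ranked pairs the ranking survives in 201; the 0.5 kcal/mol of a difference compares with 18.8 kcal/mol for a reaction energy on its own: at least double; the counts compare one setting with the other and give no verdict on the harmonic treatment.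

Held against that rule, this pair's difference changes by 0.5 kcal/mol, within the rule's 1.1 kcal/mol; in electronic energy the lower reaction energy belongs to the propyl member; in free energy the call is too close.

How often such an estimate holds was counted on some computed cases of the class; for further cases it may hold less often.

B3LYP-D3(BJ)/def2-SVP puts the electronic reaction energies too low: on the same geometries ωB97M-V/def2-TZVP gives -59.0 kcal/mol for the propyl member and -57.3 kcal/mol for the isopropyl member.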